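Which bonds have to be made and broken in `CN(C)C(=O)[C:4]1=[CH:8][CH2:1]N(C)[CH2:7]1>>CN(C)C(=O)[c:4]1[cH:8][cH:1]n(C)[cH:7]1.[H][H]`, named by their atom labels? As drawn, from left to right, this step is a loss of dihydrogen from a five-membered ring (a 1,4-elimination across the ring). You make one bond, H1-H7, and you break two, H1-C1 and C7-H7.

Where do those two hydrogens sit? Look at the reactant, `CN1[CH2:1][CH:8]=[C:4](C(=O)N(C)C)[CH2:7]1`: a five-membered ring of four carbons and one nitrogen. Go round it. The ring nitrogen carries a methyl group and is bonded to C1 and to C7. C1 and C7 are both methylene carbons with two hydrogens each: H1 is one of the pair on C1, and H7 is one of the pair on C7. C1 is joined to C8, which bears one hydrogen. C8 is joined to C4 by the one double bond of the ring. C4 closes the ring through its single bond to C7, and it bears the dimethylamide group, attached through the carbonyl carbon. Count along C1, C8, C4 and C7 and you have the four ring carbons, with the nitrogen bridging the two ends of that chain.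

What else has to change in the ring? Three carbon-carbon bonds do. C1-C8 rises to a double bond. C4-C7 rises to a double bond. C8-C4 drops to a single bond.

And what stands on the right? The first product, `CN(C)C(=O)[c:4]1[cH:8][cH:1]n(C)[cH:7]1`, has a pyrrole ring with those two new double bonds, and C1 and C7 now bear one hydrogen each. The second product, `[H][H]`, is the new molecule made of H1 and H7.

In this class one molecule passes through the saddle point; level, geometries and harmonic frequencies: B3LYP-D3(BJ)/def2-SVP; an ideal gas, 298.15 K, 1 atm; barriers count from the reactant at its lowest located minimum. The Gibbs free energy of activation is the electronic barrier plus the changes in zero-point energy and thermal enthalpy, plus the entropy term, which is minus the temperature times the change in entropy. A correction of -3.9 kcal/mol leads from 44.7 kcal/mol in electronic energy to 40.8 kcal/mol in free energy. Four in five of 159 counted reactions of the class show a correction from -4.8 kcal/mol to -3.7 kcal/mol, median -4.1 kcal/mol; here it lies inside that range. For a further reaction of the class: its electronic barrier less 4.1 kcal/mol, margin 0.7 kcal/mol: enough in at least four of five counted reactions. Here: 44.7 kcal/mol less 4.1 kcal/mol leaves 40.6 kcal/mol, against 40.8 kcal/mol computed: 0.2 kcal/mol apart, inside the margin.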